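`COC(=O)[N:1]=[N+:6]=[N-:9].COCC[C:7]#[CH:3]>>COCC[c:7]1[n:9][n:6][n:1](C(=O)OC)[cH:3]1`

`COC(=O)[N:1]=[N+:6]=[N-:9].COC(=O)OC[C:7]#[CH:3]>>COC(=O)OC[c:7]1[n:9][n:6][n:1](C(=O)OC)[cH:3]1`

The pair shown is made of two reactions of a single class: each time, from left to right as drawn, a 1,3-dipolar cycloaddition of an azide to an alkyne.

Both members hold the same azide on the left-hand side, methyl azidoformate, whose chain runs from the methoxycarbonyl group through N1 and N6 to the terminal N9. Beside it stands in each case a terminal alkyne: C3 carries the hydrogen, and C7 carries a methylene carbon. The right-hand side of each member is a single molecule, a triazole, whose five-membered ring runs through C7, N9, N6, N1 and C3 and closes back onto C7. In that ring N1 bears the methoxycarbonyl group and C3 the hydrogen. The right-hand side has two bonds that the left-hand side lacks: N1-C3 and N9-C7. No bond is gone, since every pair of atoms joined on the left-hand side is still joined on the right-hand side; C3-C7, drawn triple on the left, and N6-N9, drawn double on the left, are ring bonds on the right. The one group that is changed hangs on the methylene carbon attached to C7: a methoxymethyl group in the methoxymethyl member, and a methoxycarbonyloxy group, bound through oxygen, in the methoxycarbonyloxy member. On the left-hand side this group belongs to the alkyne, on the right-hand side to the substituent of the ring. On either side the methylene carbon separates it from C7, so it stands on no atom whose bonds change and next to none.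

Reactants and products keep the structures optimised at B3LYP-D3(BJ)/def2-SVP, at whichever level their energy is computed; reaction energies are ranked with their signs, the more negative being the lower, and not ranked at 1.0 kcal/mol or less apart; neither the kind of energy nor the medium changes: each number is an electronic reaction energy in the gas phase; either member's reaction energy is a difference between the separate, relaxed molecules of the two sides: right-hand side less left-hand side. The methoxymethyl member's reaction energy at B3LYP/def2-SVP amounts to -63.9 kcal/mol, the methoxycarbonyloxy member's to -66.1 kcal/mol; the two differ by 2.2 kcal/mol, with the methoxycarbonyloxy member the lower. For the reaction energy at B3LYP-D3(BJ)/def2-SVP the calculation returns -69.7 kcal/mol for the methoxymethyl member and -71.8 kcal/mol for the methoxycarbonyloxy member: a difference of 2.1 kcal/mol, and the methoxycarbonyloxy member lies lower. The difference, the methoxycarbonyloxy member's reaction energy less the methoxymethyl member's, is what a formal exchange would cost or give: the methoxycarbonyloxy member's reaction forwards together with the methoxymethyl member's backwards. On going from B3LYP/def2-SVP to B3LYP-D3(BJ)/def2-SVP the reaction energy of the methoxymethyl member shifts by -5.8 kcal/mol, the one of the methoxycarbonyloxy member by -5.7 kcal/mol; with its sign, the difference is -2.2 kcal/mol before and -2.1 kcal/mol after the change, 0.1 kcal/mol apart. The count for this class covers 697 pairs built from 504 reactions: by size, reaction energies shift by 6.4 kcal/mol in the median and differences change by 0.5 kcal/mol; eight in ten differences change by no more than 1.0 kcal/mol; ranking is possible at B3LYP/def2-SVP for 446 pairs: at B3LYP-D3(BJ)/def2-SVP the ranking comes out the same in 388, opposite in 4, too close to call in 54; the pairs counted for the class include this pair. Looking ahead to the next pair of this class, take the difference at B3LYP-D3(BJ)/def2-SVP to be its value at B3LYP/def2-SVP: within 1.0 kcal/mol of that value eight times out of ten; of the 446 ranked pairs the ranking survives in 388; one reaction energy alone shifts by 6.4 kcal/mol in the median, at least double the 0.5 kcal/mol of a difference; the 1.0 kcal/mol reflects how the differences scatter, not how accurate either level is. This pair's own difference changes by 0.1 kcal/mol between the two settings, within the rule's 1.0 kcal/mol; and the methoxycarbonyloxy member keeps the lower reaction energy from B3LYP/def2-SVP to B3LYP-D3(BJ)/def2-SVP.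

How often such an estimate holds was counted on some computed cases of the class; for further cases it may hold less often.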